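The forecaster pictured a shuttle on first seeing the structures. The drawing is `c1cc(ccc1)/C=C/c1nc(C)c(O)c(C(O)=O)c1[C@@](OC)([NH+:7]1CCCC1)[O-:4].[nH:2]1cccc[c:5]1=[O:1]>>C(/c1c(c(c(c(C)n1)O)C(O)=O)[C@]([N:7]1CCCC1)(OC)[OH:4])=C\c1ccccc1.[OH:1][c:5]1[n:2]cccc1`. In kind, the step is a proton relay by way of 2-pyridone which converts a zwitterionic tetrahedral adduct into the neutral one.

In the substrate one carbon bears a methoxy group, the substituted pyridine ring, O4 with a formal negative charge and N7 of the pyrrolidine ring with a formal positive charge. H7 stands on N7. The pyridone has H2 on N2, and O1 is the oxygen on C5. Two bonds form, O4-H2 and H7-O1, and two break, N7-H7 and N2-H2. In the products O4 carries the former H2, N7 is a neutral nitrogen, and the second molecule is a hydroxypyridine with the former H7 on O1.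

The forecaster reasoned that the pyridone should act on both ends at once. The forecaster argued that charge separation on neighbouring groups of one carbon should be very costly in the gas phase. It judged the alkoxide to be by far the strongest base present and the ammonium a strong acid. The forecaster expected the pyridone to lie preorganised, with short contacts at both ends. It expected the cost to come mainly from moving two protons and adjusting the ring of contacts. The forecaster concluded that the energy surface should be flat.

The forecaster reasoned that the alkoxide should pull H2 first, because its basicity should greatly exceed that of the pyridone anion. It expected the negative charge developing on the pyridone oxygen and nitrogen to draw H7 from N7 then. The forecaster expected H2 to be well advanced toward O4 at the transition state, with N2-H2 stretched accordingly. It expected N7-H7 to be stretched only moderately, because the ammonium proton should be the one still to move when the anion character of the pyridone peaks. The forecaster assumed that the contacts in the reactant should lengthen both bonds somewhat.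

OrbMol v2 (a neural network potential) provided energies and geometries. Numbers mean gas-phase electronic energy, measured from the starting minimum; at the reactant end the molecules lie together as a single complex.

This step has a barrier of 4.5 kcal/mol. The blind guess of 3.0 kcal/mol for the barrier turned out 1.5 kcal/mol too low. For the step as a whole there is a reaction energy that comes to -1.3 kcal/mol from one end of the path to the other, with the products together as one complex. Just one starting arrangement and conformer of the partners was followed.

Now the geometry, beginning with the two new bonds to hydrogen. O4-H2 at the saddle, 1.16 Å, is shorter than H7-O1, 1.52 Å. The same two bonds appear in the products as O4-H2 at 0.99 Å at the end of the path and H7-O1 at 1.00 Å at the product end.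

The bond orders are Wiberg values, from GFN2-xTB. The bonds that form have O4-H2 with a bond order of 0.50 in the transition structure and H7-O1 with a bond order of 0.18. The carbonyl bond of the pyridone has O1-C5 with a bond order of 1.39. The bonds that break have N2-H2 with a bond order of 0.37 and N7-H7 with a bond order of 0.71.

The breaking bond of the pyridone appears as N2-H2 at 1.05 Å at the path's start and as N2-H2 at 1.34 Å in the transition structure. The guess of 1.35 Å for N2-H2 lay 0.01 Å too long. The breaking bond of the substrate appears as N7-H7 at 1.04 Å at the reactant end and as N7-H7 at 1.09 Å in the transition structure. The forecast of 1.17 Å for N7-H7 was 0.08 Å too long. The potential approximates ωB97M-V/def2-TZVPD. A shift fitted to DFT on similar steps lowered the energy of the saddle point by three tenths of a kcal/mol. Zero-point energy is missing from the electronic energies, while a hydrogen moves in this step.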